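Student: What happens in `C1C(CCN(C1)C)n1cc(cn1)-c1nc(c(N)nc1)-c1n(c2c(n1)cccc2)-c1[c:3]c(N(C[CH:1]=[CH2:4])C(C=C)=O)c(cc1)OC>>N1(C(C=C)=O)C[CH:1][CH2:4][c:3]2c1c(ccc2-n1c2ccccc2nc1-c1c(ncc(-c2cn(C3CCN(CC3)C)nc2)n1)N)OC`, and how large is the barrier?

Tutor: Start with the drawn structures. C3 is the radical carbon of the benzene ring, and its two ring neighbours carry the amide nitrogen and a nitrogen of the benzimidazole. That amide nitrogen also bears an acryloyl group and the allyl group, whose methylene links it to C1. C1 is double-bonded to C4, the terminal methylene carbon. The drawing shows an attack of an aryl radical on an allyl group that closes a six-membered ring. So C4-C3 forms as a new bond, and C4-C1 drops to a single bond, leaving the unpaired electron on C1 in the product.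

How far apart are C4 and C3 in the transition state, and how much has the double bond between C4 and C1 changed there? The geometry there has C4-C3 measuring 2.41 Å at the saddle point, beside C4-C1 at 1.34 Å at the transition state. Against that stands C4-C1 measuring 1.32 Å at the reactant end. The new ring carries C4-C3 at 1.51 Å at the product end, with C4-C1 measuring 1.49 Å at the product end.

Now, how high is the climb, and where does the step finish? For the energies, barriers start from the starting minimum, in gas-phase free energy (298 K, 1 atm, low modes after Grimme). The source of both geometries and energies is a neural network potential named OrbMol v2. This step has a barrier that comes to 1.9 kcal/mol. It comes with a reaction energy of -41.7 kcal/mol between the minima at either end. The path started from one starting conformer. The potential approximates ωB97M-V with def2-TZVPD.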